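`Cl[C@H:1]1[CH:2]=[CH:7][CH2:5]1`

Reading the drawing: chlorine and one hydrogen sit on C1, and the ring neighbour C5 is a bare methylene carbon with two hydrogens. The reaction as drawn is `Cl[C@H:1]1[CH:2]=[CH:7][CH2:5]1>>Cl/[CH:1]=[CH:2]/[CH:7]=[CH2:5]`. As drawn, from left to right, this step is an electrocyclic ring opening of a cyclobutene.

The reactant is a four-membered carbocycle, closed through C1, C2, C7 and C5, with its one double bond between C2 and C7. C2 and C7 each carry one hydrogen, and C7 is bonded to C5. C1 is the one stereocentre, drawn with a defined configuration. Chlorine is the one atom in the molecule that is neither carbon nor hydrogen, and it stands on one end of the ring bond that has to go, with the methylene carbon at the other end.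

That ring bond is C1-C5, and C1-C5 breaks. It is the one bond marked as breaking, and no new connection between atoms appears anywhere. The other three changes are changes of order along the same carbon skeleton. C1-C2 rises to a double bond. C7-C5 rises to a double bond. C2-C7 drops to a single bond. The carbon-chlorine bond and all the bonds to hydrogen stay as they are in the drawing.

The product, `[CH2:5]=[CH:7]/[CH:2]=[CH:1]/Cl`, is an open-chain diene: C1 now bears chlorine and one hydrogen on a double bond drawn trans, chlorine across from C7, and C5 is a terminal methylene.

Both barriers are electronic energies in the gas phase, counted from the reactant at its lowest located minimum, on geometries from B3LYP-D3(BJ)/def2-SVP. From M06-2X/def2-TZVP to ωB97M-V/def2-TZVP this step's barrier goes from 32.7 kcal/mol to 33.1 kcal/mol: by +0.4 kcal/mol. In its class, 208 steps computed alike, the same change comes to +0.3 kcal/mol in the median and to between 0.0 kcal/mol and +0.9 kcal/mol in eight of ten: this step lies inside that span. A small median move, +0.3 kcal/mol: on a next step of this class computed alike allow for 0.6 kcal/mol around the barrier at M06-2X/def2-TZVP with the median added: so near the sum came to the barrier at ωB97M-V/def2-TZVP in eight of ten or more of these steps. Tried on this step: 33.0 kcal/mol expected, 33.1 kcal/mol found at ωB97M-V/def2-TZVP: off by 0.1 kcal/mol, inside the allowance.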